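`O=c1c([CH:1]=[O:2])cc2ccccc2n1Cc1ccccc1.[RuH2:3]<-1<-2(<-[C-]#[O+])<-[P](CC[NH:5]1CC[P]2(C)C)(C)C`

Hydride H3 and a second hydride sit directly on Ru3, and the partner is an aldehyde, C1-O2, held on a six-membered lactam ring that is fused to a benzene ring and carries a benzyl group on its nitrogen: `O=c1c([CH:1]=[O:2])cc2ccccc2n1Cc1ccccc1.[RuH2:3]<-1<-2(<-[C-]#[O+])<-[P](CC[NH:5]1CC[P]2(C)C)(C)C>>O=c1c([CH2:1][O-:2])cc2ccccc2n1Cc1ccccc1.[RuH+:3]<-1<-2(<-[C-]#[O+])<-[NH:5](CC[P]2(C)C)CC[P]1(C)C`. The ligands of Ru3 at the start include carbon monoxide and an amine pincer with two dimethylphosphino arms. The amine nitrogen of that pincer is N5, which is bonded to Ru3 and carries H5. At the start the two molecules lie together as a single complex. Energies and structures come from a neural network potential, OrbMol v2. By the drawing, C1-H3 forms while Ru3-H3 breaks. In kind, the step is a hydride transfer from ruthenium to a carbonyl carbon, which gives an ion pair. In the product form, C1 is an alkoxide carbon bearing O2 and the former H3, and the second hydride and the carbonyl ligand remain on Ru3. It is not drawn, but at the end H3 is still held by Ru3 as well. H5 stays on N5, and at the end it holds O2 in an ion pair, and its own move was not followed.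

The forecaster had the drawing, the kind of step, the method and a note on the starting form, and no number. The forecaster judged H3 unusually hydridic and easy to release, reasoning that the hydrides lay opposite each other and weakened each other's bonds, and that the phosphine arms and the amine enriched the metal while the single carbon monoxide withdrew electron density. It regarded the aldehyde carbon C1 as a good acceptor, attached to a conjugated, electron-poor ring beside the lactam carbonyl, which it expected to help spread the growing negative charge. It reasoned that H5 would hydrogen-bond to O2 as charge built, stabilising both the saddle point and the ion pair, and it therefore expected little reorganisation and a low barrier. It weighed the cost of separating charge in the gas phase against the tight ion pair, the donation from the remaining hydride to the cationic metal, and the exchange of a weak metal-hydride bond for a strong carbon-hydrogen bond, and it judged the step slightly uphill. It expected the saddle point to come somewhat late in energy but early in geometry, reasoning that metal-hydride bonds stretch easily.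

The calculation located a transition state between these forms, and its distances come first. C1-H3 is 1.66 Å at the saddle, and on C1-H3 at the transition state the forecaster gave 1.70 Å, which is 0.04 Å too long. Ru3-H3 is 1.73 Å at the saddle, and for Ru3-H3 in the transition state the guess stood at 1.83 Å, 0.10 Å too long. At the transition state O2···H5 stands at 1.83 Å, and N5-H5 reads 1.03 Å at the saddle. At the transition state O2-C1 reads 1.24 Å, and Ru3-N5 is 2.18 Å at the transition state. The angle Ru3-H3-C1 measures 144° in the transition structure, and at the saddle point the angle N5-H5-O2 comes to 159°. Bond lengths at the start and the end are left out, as too few were checked.

The energies follow. OrbMol v2 imitates ωB97M-V/def2-TZVPD, and a small network taught at this level on like steps corrected the electronic energies. Electronic energies include no zero-point energy, and a hydrogen moves in this step. The measure is gas-phase electronic energy, from the starting form. The path crosses a saddle point 2.4 kcal/mol above the start. Just one starting conformer and arrangement of the partners was followed. On the barrier the forecaster offered 9.0 kcal/mol, which is 6.6 kcal/mol too high. Counted from the start, the final form is 2.4 kcal/mol lower. The guess for end minus start, 2.0 kcal/mol, proved 4.4 kcal/mol too high. The product form faces a return barrier of 4.8 kcal/mol. One barrier of the step, forward or back, is near the method's error.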